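`O=C(C(F)(F)F)[C@:9]1(C(F)(F)F)[CH2:5][C:3](=O)[O:7]1`

The bonds at issue are C5-C9 and O7-C3, in the reaction as drawn: `O=C(C(F)(F)F)[C@:9]1(C(F)(F)F)[CH2:5][C:3](=O)[O:7]1>>O=[C:3]=[CH2:5].O=C(C(F)(F)F)[C:9](C(F)(F)F)=[O:7]`. The step drawn here, read from left to right, is a [2+2] cycloreversion of a beta-lactone to a ketene and a carbonyl compound.

On the left stands a single molecule, `O=[C:3]1[CH2:5][C@:9](C(=O)C(F)(F)F)(C(F)(F)F)[O:7]1`, whose four-membered ring consists of three carbons and one oxygen. In that ring, C3 is the carbonyl carbon of the lactone, C5 is the methylene carbon, O7 is the ring oxygen, and C9 is the quaternary carbon. C9 carries a trifluoromethyl group and a trifluoroacetyl group, and it is drawn as a stereocentre. C5 carries two hydrogens, and C3 carries the exocyclic carbonyl oxygen.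

On the right stand two separate molecules. One is the ketene, `[CH2:5]=[C:3]=O`, the parent member of its kind, built from C5, C3 and the carbonyl oxygen of C3. The other is `O=C([C:9](=[O:7])C(F)(F)F)C(F)(F)F`, a diketone with two adjacent carbonyl groups and a trifluoromethyl group on each of them; C9 and O7 form one of those carbonyl groups.

The break at C5-C9 parts the methylene carbon from the carbon with the fluorinated groups, and the break at O7-C3 parts the ring oxygen from the lactone carbonyl carbon. Each atom pair bonded on the right is already bonded on the left, and the ring is gone. What the product side has in place of the two lost bonds lies in two bonds of the ring: C5-C3 rises to a double bond, the carbon-carbon double bond of the ketene, and C9-O7 rises to a double bond, the new carbonyl group of the diketone.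

A single level serves throughout, B3LYP-D3(BJ)/def2-SVP in the gas phase, for geometries and harmonic frequencies too; the class is one in which one molecule becomes two; each reaction energy is the difference between the separate, relaxed molecules of the two sides: what the product side has, less what the reactant side has. The correction of this step is -4.9 kcal/mol: its reaction energy is 37.5 kcal/mol in electronic energy and 32.6 kcal/mol with zero-point energy. The correction is a change in zero-point energy, the energy that every vibration keeps even at absolute zero: one molecule ends as two, so some vibrations have turned into free motion, and the product side holds less zero-point energy. Across all classes, over 8,144 computed steps in which one molecule becomes two (none larger than 24 non-hydrogen atoms), the middle one of the corrections is -3.8 kcal/mol; four in five stay between -5.0 kcal/mol and -2.4 kcal/mol; where no class is known, take 3.8 kcal/mol off the electronic reaction energy and keep a margin of 1.4 kcal/mol. In this class by itself 167 steps are counted: a median correction of -5.1 kcal/mol, with four in five from -5.8 kcal/mol to -4.6 kcal/mol; the step told here stands inside that range. With the class known, take 5.1 kcal/mol off a further step's electronic reaction energy to get the one with zero-point energy, with a margin of 0.7 kcal/mol, that range's farthest reach from its median; what the margin covers is the correction's spread, not the error of a reaction energy. On this step, by the count of molecules alone, 37.5 kcal/mol less 3.8 kcal/mol gives 33.7 kcal/mol, 1.1 kcal/mol from the computed 32.6 kcal/mol: inside the count's margin of 1.4 kcal/mol. By the class's median, 37.5 kcal/mol less 5.1 kcal/mol, the estimate for this step is 32.4 kcal/mol: a gap of 0.2 kcal/mol to the computed 32.6 kcal/mol, inside the class's margin of 0.7 kcal/mol; here the class's rule comes nearer.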